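The ring of atoms in which the bonds change can be read off the reaction as drawn: `C[B:6](C)[O:8][CH:3]=[CH2:5].FC(F)(F)[CH:1]=[O:9]>>C[B:6](C)[O:9][C@@H:1](C(F)(F)F)[CH2:5][CH:3]=[O:8]`.

As drawn, from left to right, this step is an aldol addition of a boron enolate to an aldehyde over a ring of six in which boron passes from the enolate's oxygen to the aldehyde's.

Which atoms make up that ring? Read round from boron, it holds B6, O8, C3, C5, C1 and O9.

What is each molecule on the left? `[CH2:5]=[CH:3][O:8][B:6](C)C` is the enolate: B6 carries two methyl groups and is bonded to O8, and O8 stands on the vinyl carbon C3, with C5 as the methylene end of the vinyl group. `[O:9]=[CH:1]C(F)(F)F` is the aldehyde: its carbonyl carbon C1 bears the trifluoromethyl group and one hydrogen, and its carbonyl oxygen is O9.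

What stands on the right? One molecule, `C[B:6](C)[O:9][C@H:1]([CH2:5][CH:3]=[O:8])C(F)(F)F`, an open chain. C1 is drawn there as a stereocentre of one configuration, bearing O9, and O9 carries the boron. C5 is a methylene link between C1 and C3, and C3 with O8 makes up an aldehyde group at the end of the chain.

Which bonds are new, and which are gone? Two bonds form, C5-C1 and B6-O9. One bond breaks, O8-B6.

What becomes of the bonds that stay in place within the ring? C3-O8 rises to a double bond. C5-C3 drops to a single bond. O9-C1 drops to a single bond.

Throughout this class two molecules become one; both reaction energies are differences between the separate, relaxed molecules of the two sides, product side less reactant side; a single level serves throughout, B3LYP-D3(BJ)/def2-SVP in the gas phase, for geometries and harmonic frequencies too. This step's reaction energy is -38.9 kcal/mol in electronic energy and -35.6 kcal/mol with zero-point energy: a correction of +3.3 kcal/mol. Every vibration keeps some energy even at absolute zero, its zero-point energy, and the correction is the change of that energy; two molecules end as one, so free motion has turned into further vibrations, and the product side holds more zero-point energy. Over all 30,156 computed steps in which two molecules become one, whatever their class, none larger than 28 non-hydrogen atoms, the corrections have their median at +4.5 kcal/mol; +3.4 kcal/mol to +5.6 kcal/mol holds four in five; for a step whose class is not counted, that gives the rule by the count of molecules: electronic reaction energy plus 4.5 kcal/mol, margin 1.1 kcal/mol. That count is mostly of cycloadditions, though, and a whole class of any kind can lie outside its margin. Narrowed to this class (70 counted steps) the median correction is +4.2 kcal/mol and four in five fall between +3.3 kcal/mol and +4.8 kcal/mol; the step told here stands at the lower end of that range. With the class known, add 4.2 kcal/mol to a further step's electronic reaction energy to get the one with zero-point energy, with a margin of 0.9 kcal/mol, that range's farthest reach from its median, which covers at least four in five of the counted steps; both margins are on the correction between the two kinds of energy, neither on the level's own error. For this step the count of molecules alone leads to -34.4 kcal/mol, the calculation to -35.6 kcal/mol: a gap of 1.2 kcal/mol, outside the count's margin of 1.1 kcal/mol. With the class known, -38.9 kcal/mol plus 4.2 kcal/mol comes to -34.7 kcal/mol, which leaves 0.9 kcal/mol to the computed -35.6 kcal/mol, inside the class's margin of 0.9 kcal/mol; on this step the class's rule is the closer of the two.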